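Given the step `C[C@H](c1ccccc1)[N@@H+:2]([C@H](c1ccccc1)c1c(O)ccc2ccccc12)[C@@:6](Oc1ccccc1)(OC(C)(C)C)[O-:1].[nH:8]1cccc[c:5]1=[O:4]>>Oc1c([C@H]([N:2]([C@@H](c2ccccc2)C)[C@:6](OC(C)(C)C)(Oc2ccccc2)[OH:1])c2ccccc2)c2c(cccc2)cc1.c1c[c:5]([OH:4])[n:8]cc1`, how high is its barrier and what do the bonds to H8 and H2 look like at the saddle point?

On seeing the structures the forecaster thought that the pyridone would work at both of its ends: its ring nitrogen should give H8 to O1 while its carbonyl oxygen O4 should take H2 from N2. The forecaster reasoned that separated charges on nearby atoms would be very costly in the gas phase. It expected the step to be strongly downhill. The forecaster judged that the alkoxide O1 should be by far the strongest base present. It argued that the phenoxy and tert-butoxy groups on C6 should temper that basicity only slightly. The forecaster pictured H8 as largely on O1 in the transition state. The pyridone unit should then briefly resemble its anion, and that should make O4 strongly basic. The forecaster reasoned that this oxygen would pull H2 from the acidic ammonium centre. It expected the motion of H2 to govern the transition state. It also expected that transition state to be early for this proton because of the strong driving force. N2-H2 should therefore be moderately stretched, and H2-O4 should remain somewhat longer. The forecaster reasoned that the high energy of the charged adduct should keep the electronic barrier down. It argued that loss of zero-point energy in the moving protons should lower the free-energy barrier further.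

The change drawn is a proton relay via 2-pyridone that turns a zwitterionic tetrahedral adduct into the neutral form.

In the drawn reactants N2 bears H2 and a formal positive charge, and O1 on C6 bears a formal negative charge. C6 also carries a phenoxy group and a tert-butoxy group. The pyridone bears H8 on N8, and O4 is its carbonyl oxygen. In the drawn products N2 is a neutral amine nitrogen, O1 bears the former H8, and O4 bears the former H2 on a ring whose N8 has lost its hydrogen. Two bonds form, O1-H8 and H2-O4, and two break, N2-H2 and N8-H8.

A neural network potential named OrbMol v2 supplied the coordinates and energies. Gas-phase free energy (low modes after Grimme, 298 K, 1 atm) is meant, measured from the starting minimum; in that minimum the molecules lie together as one complex.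

The calculation gives the step an 8.5 kcal/mol barrier. The blind guess of 4.0 kcal/mol for the barrier turned out 4.5 kcal/mol too low. The step comes with a reaction energy of 6.9 kcal/mol, between the minima at either end, with the products still together as one complex. At this level and between those minima the step is uphill, so the guess that it would be strongly downhill did not hold. Only one starting arrangement and conformer of the partners was followed.

The geometry answers the second part of the question. GFN2-xTB yielded the Wiberg bond orders. Around C6 the computation returns a bond order of 1.08 for C6-O1 at the saddle and a bond order of 0.88 for N2-C6, and the pyridone ring shows a bond order of 1.26 for O4-C5.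

For H8 the computed structures have N8-H8 measuring 1.04 Å at the reactant end and O1-H8 at 0.99 Å at the path's product end. The geometry then shows N8-H8 of length 1.54 Å in the transition state and O1-H8 at 1.04 Å at the saddle point. The two bonds to H8 carry a bond order of 0.18 for N8-H8 and a bond order of 0.67 for O1-H8.

The other proton is H2, with a bond order of 0.47 for N2-H2 and a bond order of 0.40 for H2-O4. On the side of N2 the optimised structures have N2-H2 at 1.04 Å in the path's first minimum and N2-H2 at 1.26 Å in the transition state. The guess of 1.22 Å for N2-H2 came out 0.04 Å too short. On the side of O4 come H2-O4 at 0.99 Å at the end of the path and H2-O4 at 1.26 Å in the transition state. The guess of 1.35 Å for H2-O4 was 0.09 Å too long. The potential mimics ωB97M-V in def2-TZVPD. The energy of the saddle point was lowered by three tenths of a kcal/mol, a shift fitted to DFT on similar steps.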